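`C=CC[N+:8](=[CH2:9])[O-:7].c1ccc([C:6]#[CH:4])nc1`

Two bonds have to be made in this step: C9-C4 forms and O7-C6 forms. In `C=CC[N+:8](=[CH2:9])[O-:7]` the methylene carbon C9 and the oxygen O7 both sit on N8, which carries the formal positive charge, while O7 carries the negative one. In `c1ccc([C:6]#[CH:4])nc1` the terminal alkyne carbon is C4, and its neighbour C6 bears the pyridyl ring. As the ends of the two molecules join, C9-N8 drops to a single bond and C4-C6 drops to a double bond, and the formal charges on N8 and O7 vanish in `C=CC[N:8]1[CH2:9][CH:4]=[C:6](c2ccccn2)[O:7]1`. The allyl group on N8 and the pyridyl ring on C6 keep their drawn bonds throughout. At the saddle point the reacting atoms form a ring of five atoms. The saddle point and the minima on both sides were optimised at B3LYP-D3(BJ)/def2-SVP; every other level is a single point on those geometries. How high is the barrier, and how does the number differ from one level to another? One convention comes before any energy: unless something else is named, an energy here is an electronic energy at B3LYP-D3(BJ)/def2-SVP in the gas phase, and a barrier is counted from the separated molecules. For the geometry's own level the calculation gives a barrier of 3.6 kcal/mol in electronic energy above the separated molecules at B3LYP-D3(BJ)/def2-SVP in the gas phase. The product side is described by a reaction energy in electronic energy between the separate, relaxed molecules of the two sides at B3LYP-D3(BJ)/def2-SVP in the gas phase that comes to -55.5 kcal/mol. What does the other basis set with the same name of method give? On the same geometries the result is a barrier of 8.8 kcal/mol in electronic energy above the separated molecules at B3LYP-D3(BJ)/def2-TZVP//B3LYP-D3(BJ)/def2-SVP in the gas phase. Set against the geometry's own level, in electronic energy in the gas phase, the change from B3LYP-D3(BJ)/def2-SVP to B3LYP-D3(BJ)/def2-TZVP//B3LYP-D3(BJ)/def2-SVP raises the barrier, counted from the separated molecules, by 5.2 kcal/mol. The next level keeps the basis set of the optimisation and has a barrier of 2.4 kcal/mol in electronic energy above the separated molecules at PBE0-D3(BJ)/def2-SVP//B3LYP-D3(BJ)/def2-SVP in the gas phase. Here in electronic energy in the gas phase, the change from B3LYP-D3(BJ)/def2-SVP to PBE0-D3(BJ)/def2-SVP//B3LYP-D3(BJ)/def2-SVP lowers the barrier, counted from the separated molecules, by 1.2 kcal/mol. Then comes a barrier of 6.9 kcal/mol in electronic energy above the separated molecules at ωB97X-D/def2-SVP//B3LYP-D3(BJ)/def2-SVP in the gas phase, and beside it a barrier of 10.5 kcal/mol in electronic energy above the separated molecules at ωB97X-D/6-311+G(d,p)//B3LYP-D3(BJ)/def2-SVP in the gas phase. For the first of these two, in electronic energy in the gas phase, the change from B3LYP-D3(BJ)/def2-SVP to ωB97X-D/def2-SVP//B3LYP-D3(BJ)/def2-SVP raises the barrier, counted from the separated molecules, by 3.4 kcal/mol. For the second, in electronic energy in the gas phase, the change from B3LYP-D3(BJ)/def2-SVP to ωB97X-D/6-311+G(d,p)//B3LYP-D3(BJ)/def2-SVP raises the barrier, counted from the separated molecules, by 6.9 kcal/mol. One level remains, and it returns a barrier of 10.2 kcal/mol in electronic energy above the separated molecules at M06-2X/6-311+G(d,p)//B3LYP-D3(BJ)/def2-SVP in the gas phase. As for its shift, in electronic energy in the gas phase, the change from B3LYP-D3(BJ)/def2-SVP to M06-2X/6-311+G(d,p)//B3LYP-D3(BJ)/def2-SVP raises the barrier, counted from the separated molecules, by 6.7 kcal/mol.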